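`FC(F)(F)[C:9]([S:6][CH2:4][CH:2]=[CH2:7])=[CH2:5]`

The step has to make the bond C5-C7 and to break the bond S6-C4. In the reactant `FC(F)(F)[C:9]([S:6][CH2:4][CH:2]=[CH2:7])=[CH2:5]` the sulfur S6 links two three-carbon units. On one side stands the allyl group, with the methylene C4 on sulfur, then C2 and the terminal methylene C7. On the other side stands C9, which carries the trifluoromethyl group and the terminal methylene C5. As C5-C7 forms and S6-C4 breaks, the remaining four bonds of the chain change their order. C9-S6 rises to a double bond and C5-C9 drops to a single bond. C4-C2 rises to a double bond and C2-C7 drops to a single bond. The product `FC(F)(F)[C:9](=[S:6])[CH2:5][CH2:7][CH:2]=[CH2:4]` is thus a thiocarbonyl compound in which C9 is tied through C5 and C7 to a new terminal alkene, C2 and C4. At the saddle point the reacting atoms C5, C9, S6, C4, C2 and C7 form a ring of six atoms, and the calculation finds it in a boat shape. The saddle point and the minima on both sides were optimised at B3LYP-D3(BJ)/def2-SVP in the gas phase; every other level enters as a single point on these geometries. How high is the barrier at the geometry's own level, and what does each of the other levels give for it? What does each level give for the reaction energy? A convention is needed at this point: energies are given in electronic energy at B3LYP-D3(BJ)/def2-SVP in the gas phase, unless something else is named, and a barrier is counted from the reactant at its lowest located minimum. For the barrier, on the geometries optimised at B3LYP-D3(BJ)/def2-SVP, the saddle point's and those of the minima on both sides, the barrier in electronic energy above the reactant at its lowest located minimum in the gas phase comes to 21.0 kcal/mol at B3LYP-D3(BJ)/def2-SVP, 23.0 kcal/mol at B3LYP-D3(BJ)/def2-TZVP, 25.4 kcal/mol at M06-2X/6-31G(d), 24.9 kcal/mol at PBE0-D3(BJ)/def2-TZVP and 29.5 kcal/mol at ωB97X-D/def2-TZVP.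

The reaction energies are taken in the same order of levels. The geometry's own level yields a -3.3 kcal/mol reaction energy in electronic energy between the separate, relaxed molecules of the two sides at B3LYP-D3(BJ)/def2-SVP in the gas phase. With the other basis set the result is a 0.3 kcal/mol reaction energy in electronic energy between the separate, relaxed molecules of the two sides at B3LYP-D3(BJ)/def2-TZVP//B3LYP-D3(BJ)/def2-SVP in the gas phase. Next comes a -3.1 kcal/mol reaction energy in electronic energy between the separate, relaxed molecules of the two sides at M06-2X/6-31G(d)//B3LYP-D3(BJ)/def2-SVP in the gas phase. Then stands a -0.1 kcal/mol reaction energy in electronic energy between the separate, relaxed molecules of the two sides at PBE0-D3(BJ)/def2-TZVP//B3LYP-D3(BJ)/def2-SVP in the gas phase. The list closes with a -1.2 kcal/mol reaction energy in electronic energy between the separate, relaxed molecules of the two sides at ωB97X-D/def2-TZVP//B3LYP-D3(BJ)/def2-SVP in the gas phase.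

How far does each barrier stand from that of the geometry's own level? In the calculation, going from B3LYP-D3(BJ)/def2-SVP to B3LYP-D3(BJ)/def2-TZVP//B3LYP-D3(BJ)/def2-SVP, in electronic energy in the gas phase, raises the barrier, counted from the reactant at its lowest located minimum, by 2.0 kcal/mol. Going from B3LYP-D3(BJ)/def2-SVP to M06-2X/6-31G(d)//B3LYP-D3(BJ)/def2-SVP, in electronic energy in the gas phase, raises the barrier, counted from the reactant at its lowest located minimum, by 4.4 kcal/mol. Going from B3LYP-D3(BJ)/def2-SVP to PBE0-D3(BJ)/def2-TZVP//B3LYP-D3(BJ)/def2-SVP, in electronic energy in the gas phase, raises the barrier, counted from the reactant at its lowest located minimum, by 4.0 kcal/mol. Going from B3LYP-D3(BJ)/def2-SVP to ωB97X-D/def2-TZVP//B3LYP-D3(BJ)/def2-SVP, in electronic energy in the gas phase, raises the barrier, counted from the reactant at its lowest located minimum, by 8.6 kcal/mol.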